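Which bonds have to be made and broken in `C1C[N+:7]([O-:3])=[CH:4]C1.COC(=O)[C:6]#[N:8]>>COC(=O)[C:6]1=[N:8][C@H:4]2CCC[N:7]2[O:3]1`, and what is each molecule on the two sides as drawn?

The step drawn here, read from left to right, is a 1,3-dipolar cycloaddition of a nitrone to a cyano group.

C4-N8 and O3-C6 are the two bonds that have to be made. No atom departs from either molecule; what gives way are multiple bonds: C4-N7 drops to a single bond, and the triple bond N8-C6 becomes a double bond. On the left stands the nitrone `[O-:3][N+:7]1=[CH:4]CCC1`, a ring of five atoms that contains the double bond C4-N7. N7 bears a formal positive charge and O3 a formal negative one, and C4 carries one hydrogen. The other molecule, `COC(=O)[C:6]#[N:8]`, is a methyl ester whose cyano group supplies C6 and N8, with the ester group attached at C6. On the right stands `COC(=O)[C:6]1=[N:8][C@H:4]2CCC[N:7]2[O:3]1`, a single neutral molecule with no formal charges and two fused rings. Its new ring has five atoms, O3, C6, N8, C4 and N7, and it shares C4-N7 with the ring of the nitrone. The ester group stays on C6, which is now a ring carbon. C4 is a stereocentre in this structure, and the drawing gives it one configuration.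

Each reaction energy is the difference between the separate, relaxed molecules of the two sides: what the product side has, less what the reactant side has; a single level serves throughout, B3LYP-D3(BJ)/def2-SVP in the gas phase, for geometries and harmonic frequencies too; throughout this class two molecules become one; free energies are for ideal gases at 298.15 K, each species at 1 atm; the entropy term of a correction is minus that temperature times the change of entropy, so a loss of entropy gives it a plus sign. The electronic reaction energy of this step, -29.4 kcal/mol, becomes -13.0 kcal/mol in free energy: the correction amounts to +16.4 kcal/mol. Two molecules end as one, so free motion has turned into vibration: the entropy term alone comes to +13.9 kcal/mol; zero-point energy and thermal enthalpy make up the other +2.5 kcal/mol of the correction. Across all classes, over 30,148 computed steps in which two molecules become one (none larger than 28 non-hydrogen atoms), the middle one of the corrections is +18.1 kcal/mol; four in five stay between +16.0 kcal/mol and +19.8 kcal/mol; without a class to go by, the rule by the count of molecules gives the estimate: the electronic reaction energy plus 18.1 kcal/mol, with a margin of 2.1 kcal/mol. The margin is too narrow for some kinds of joining, though, whose correction is only about 15 kcal/mol. Counting this class alone, 69 steps give a median correction of +16.5 kcal/mol, four in five between +15.8 kcal/mol and +17.2 kcal/mol; the step told here stands inside that range. With the class known, add 16.5 kcal/mol to a further step's electronic reaction energy to get the one in free energy, with a margin of 0.7 kcal/mol, that range's farthest reach from its median, which covers at least four in five of the counted steps; what the margin covers is the correction's spread, not the error of a reaction energy. This step by the count of molecules: -11.3 kcal/mol, against -13.0 kcal/mol from the calculation, a gap of 1.7 kcal/mol, inside the count's margin of 2.1 kcal/mol. The class's rule yields -29.4 kcal/mol plus 16.5 kcal/mol, that is -12.9 kcal/mol, and leaves 0.1 kcal/mol to the computed -13.0 kcal/mol: inside the class's margin of 0.7 kcal/mol; of the two the class's rule lands nearer.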